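`CO[C@@H](C)C[CH2:4][OH:1]`

H4-H1 has to be made and C4-H4 and O1-H1 have to be broken in `CO[C@@H](C)C[CH2:4][OH:1]>>CO[C@@H](C)C[CH:4]=[O:1].[H][H]`, and C4-O1 gains double-bond character. The bonds that change in this step: a hydrogen-hydrogen bond forms, a carbon-hydrogen bond breaks, a hydrogen-oxygen bond breaks and a carbon-oxygen single bond becomes a double bond; the members of its class, steps that start from one molecule, drawn from two public data sets and recomputed here, share this pattern. In the steps of one class the same bonds change and the same ones share an atom; the members have at most 9 non-hydrogen atoms.

The starting molecule is a primary alcohol on a four-carbon chain. C4 is the chain end: it bears O1, H4, a second hydrogen and a methylene group, and O1 bears H1. Past that methylene lies a stereocentre carrying a methoxy group, a methyl group and a hydrogen. The reactant has two oxygen atoms, the alcohol oxygen O1 and the ether oxygen of the methoxy group, and only O1 carries a hydrogen. One molecule enters, and no reagent or catalyst is drawn. H1 and H4 start on neighbouring atoms, one on oxygen and one on carbon. At the saddle point C4, O1, H1 and H4 form a ring of four atoms. Two products leave: an aldehyde and a molecule of hydrogen built from H1 and H4. In the aldehyde, C4 bears a double bond to O1, one hydrogen and the methylene group, and O1 bears no hydrogen.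

Both barriers are electronic energies in the gas phase, counted from the minimum at the reactant end of the path, on geometries from B3LYP-D3(BJ)/def2-SVP. This step's barrier is 97.7 kcal/mol at M06-2X/def2-TZVP and 96.3 kcal/mol at ωB97M-V/def2-TZVP: it moves by -1.4 kcal/mol. For that change the class's median is -1.8 kcal/mol over 106 steps computed alike; eight of ten lie between -2.7 kcal/mol and -1.4 kcal/mol; this step lies at the upper edge of that span. Take the barrier at M06-2X/def2-TZVP of a next step computed alike and add the median of its class; the barrier at ωB97M-V/def2-TZVP should lie within 0.9 kcal/mol of that: the sum lay that near in eight of ten or more of the steps counted. If nothing is added, this step's barrier at M06-2X/def2-TZVP is 1.4 kcal/mol off the one at ωB97M-V/def2-TZVP; the class's median added gives a sum of 95.9 kcal/mol, 0.4 kcal/mol away: within the allowance. This step belongs to the 106 steps counted.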